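`[H]/N=C1\[CH-:2][C@@H:1](C#N)[N+:3]1=C`

Only one bond has to be broken, C1-N3, and none has to be made. In the reactant `[H]/N=C1\[CH-:2][C@@H:1](C#N)[N+:3]1=C` the atoms C1, C2 and N3 belong to a four-membered ring whose fourth member is the carbon that bears the exocyclic imine group. C1 carries the cyano group and a hydrogen. C2 is drawn as a carbanion, and N3 is drawn as an iminium nitrogen with a methylene group attached by a double bond. The formal charges thus stand on two ring atoms that are both bonded to C1. When C1-N3 breaks, the ring opens. C1-C2 rises to a double bond in the same step. The formal charges vanish from the drawing, and the result is the open chain `[H]/N=C(\[CH:2]=[CH:1]\C#N)[N:3]=C`, in which N3 remains bonded to the imine carbon and keeps its methylene group.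

The geometries of the saddle point and of the minima on both sides of it were optimised at B3LYP-D3(BJ)/def2-SVP, and every other level enters as a single point on these structures. Two questions are open. How high is the barrier for opening the ring at the geometry's own level? What does each of the other levels give for the very same structures?

An energy needs a convention: the level is B3LYP-D3(BJ)/def2-SVP in the gas phase and the energies are given in electronic energy, unless something else is named; a barrier is counted from the minimum at the reactant end of the path. For the ring opening, with the saddle point and the minima on both sides kept as optimised at B3LYP-D3(BJ)/def2-SVP, the barrier in electronic energy above the minimum at the reactant end of the path in the gas phase comes to 12.1 kcal/mol at B3LYP-D3(BJ)/def2-SVP, 11.9 kcal/mol at B3LYP/def2-SVP, 15.3 kcal/mol at M06-2X/def2-TZVP and 14.4 kcal/mol at ωB97M-V/def2-TZVP.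

The reaction energies come next, in the same order of levels. The geometry's own level gives a -44.1 kcal/mol reaction energy in electronic energy between the minima at the two ends of the path at B3LYP-D3(BJ)/def2-SVP in the gas phase. With the dispersion term left out, the calculation finds a -44.7 kcal/mol reaction energy in electronic energy between the minima at the two ends of the path at B3LYP/def2-SVP//B3LYP-D3(BJ)/def2-SVP in the gas phase. The third level yields a -44.4 kcal/mol reaction energy in electronic energy between the minima at the two ends of the path at M06-2X/def2-TZVP//B3LYP-D3(BJ)/def2-SVP in the gas phase. The fourth level returns a -45.0 kcal/mol reaction energy in electronic energy between the minima at the two ends of the path at ωB97M-V/def2-TZVP//B3LYP-D3(BJ)/def2-SVP in the gas phase.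

What remains is the distance of each barrier from that of the geometry's own level. As for the dispersion term, at B3LYP-D3(BJ)/def2-SVP, in electronic energy, the D3(BJ) dispersion term moves the barrier, counted from the minimum at the reactant end of the path, by 0.3 kcal/mol, which counts as about the same. For the third level, set against B3LYP-D3(BJ)/def2-SVP, M06-2X/def2-TZVP//B3LYP-D3(BJ)/def2-SVP raises the barrier, counted from the minimum at the reactant end of the path, by 3.2 kcal/mol, both in electronic energy in the gas phase. For the fourth level, set against B3LYP-D3(BJ)/def2-SVP, ωB97M-V/def2-TZVP//B3LYP-D3(BJ)/def2-SVP raises the barrier, counted from the minimum at the reactant end of the path, by 2.3 kcal/mol, both in electronic energy in the gas phase.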